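I begin with the bonds that form and break in `[CoH:6]<-1(<-[C-]#[O+])(<-[CH2:5]=[CH:3]1CC(C)(/C=C1\[C@@H](CCC1=O)C(=C)C)C)(<-[P:2](C)(C)C)<-[C-:1]#[O+]>>[Co:6](<-[P:2](C)(C)C)([CH2:5][CH2:3]CC(C)(/C=C1\[C@@H](CCC1=O)C(=C)C)C)(<-[C-]#[O+])<-[C-:1]#[O+]`. C3-H6 forms while Co6-H6 and Co6-C3 turn into an agostic contact. I give the step its name. What happens here is an insertion of an alkene into a cobalt-hydrogen bond that gives the linear alkyl. Now I read the drawing. Arrows in the drawing mark ligand atoms that lend electrons to the metal, and arrows from neighbouring carbons stand together for one side-on hold. Co6 carries hydride H6 and the side-on alkene C3-C5. The ligands on Co6 at the start include trimethylphosphine and two carbon monoxide ligands. At the start P2 stands beside H6 on Co6, and at the end it still stands beside H6. I note my method. Energies and geometries were computed with OrbMol v2, a neural network potential; OrbMol v2 was fitted to ωB97M-V/def2-TZVPD, and a small network trained at this level on similar steps corrected geometries and energies alike. I turn to the forecast.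

The forecaster was given the drawing, the kind of step, the method and a note on the starting form, and no number. The forecaster judged that insertion left an unsaturated alkyl, which lost a donor bond and gained little in return. It reasoned that a strong metal-hydrogen bond and the hold on the alkene were traded for a carbon-hydrogen bond and a metal-carbon bond at C5, and that an agostic contact from a hydrogen on C3 won some energy back, leaving the step slightly uphill or nearly flat. It judged that the electron-rich phosphine beside H6 held the alkene more firmly, while the carbon monoxides kept the metal electrophilic. It reasoned that the alkene had to turn into the plane of the metal-hydrogen bond first, at a cost in back-bonding, while the large tail on C3 stayed remote and added only mild strain. It expected a moderate barrier, as hydride migration on cobalt came easily but the rotation and the saturated start held it back. It expected a tight saddle point, slightly late, with the hydrogen still largely on the metal.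

Now I open the calculation. The complex was taken as a singlet at all three points. One arrangement of the ligands was computed. No other reactive group of the molecule was examined. I take the energies first. Barriers count from the starting form, in gas-phase electronic energy. I get an activation barrier of 11.5 kcal/mol. A single initial conformer stands behind the barrier. For the barrier the guess stood at 13.0 kcal/mol, 1.5 kcal/mol too high. Zero-point energy is left out of the electronic energies, and a hydrogen moves in this step. The end lies 3.2 kcal/mol above the start. The guess of 2.0 kcal/mol for the end minus the start ended up 1.2 kcal/mol too low. My eye goes to H6. C3-H6 passes from 1.65 Å at the top of the barrier to 1.17 Å in the final form. The guess for C3-H6 at the saddle, 1.62 Å, was 0.03 Å too short. Co6-H6 stands at 1.49 Å at the top of the barrier, against 1.47 Å in the starting form and 1.73 Å in the final form. On Co6-H6 at the saddle point the forecaster said 1.53 Å, which is 0.04 Å too long. The angle Co6-H6-C3 is 85° at the top of the barrier. The angle C5-Co6-H6 is 87° at the top of the barrier. Next I check the carbons. At the top of the barrier Co6-C3 reads 2.12 Å; it is 2.08 Å in the starting form and 2.21 Å in the final form. Co6-C5 is 2.05 Å at the top of the barrier and 1.94 Å in the final form. At the top of the barrier C3-C5 is 1.41 Å; it is 1.40 Å in the starting form and 1.50 Å in the final form. At the start the alkene lies across the line from Co6 to H6, and at the saddle point it is still partly turned. I glance at a spectator ligand. Co6-C1 is 1.80 Å in the starting form, 1.76 Å at the top of the barrier and 1.76 Å in the final form. One last thing I add to the picture. At the end H6 and C3 are held by Co6 in an agostic contact that is not drawn.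

The calculation did not choose which carbon ends on cobalt; the drawing set it.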